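Start with what sits at the reacting atoms. In the thiocarbonyl partner `C[C:4](c1ccccc1)=[S:3]`, C4 carries a methyl group and a phenyl ring and is double-bonded to S3. In the diene `C1CC12[CH:1]=[CH:7][CH:8]=[CH:6]2`, the two ends C1 and C6 each carry one hydrogen, and both are bonded to the same spiro carbon, which is also part of a cyclopropane ring. The whole reaction as drawn is `C1CC12[CH:1]=[CH:7][CH:8]=[CH:6]2.C[C:4](c1ccccc1)=[S:3]>>C[C@@:4]1(c2ccccc2)[C@@H:1]2C3(CC3)[C@@H:6]([CH:8]=[CH:7]2)[S:3]1`. The step drawn here, read from left to right, is a hetero-Diels-Alder reaction of a diene with a thiocarbonyl compound.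

The diene is a cyclopentadiene ring whose one saturated carbon is that spiro centre, so C1 and C6 are linked through a single atom. Two bonds form: C1-C4 joins one end of the diene to the thiocarbonyl carbon, and C6-S3 joins the other end to sulfur. C1-C7 drops to a single bond, and C8-C6 drops to a single bond. C7-C8 rises to a double bond, and C4-S3 drops to a single bond. The transition state of this step is exo, and at it the reacting atoms form a ring of six atoms.

The product `C[C@:4]1(c2ccccc2)[S:3][C@@H:6]2[CH:8]=[CH:7][C@H:1]1C21CC1` is a bridged bicycle: a new six-membered ring of C1, C4, S3, C6, C8 and C7, spanned by the spiro carbon as a one-atom bridge. C1 and C6 are now its bridgeheads, and C4 bears C1 and S3 beside its methyl and phenyl groups.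

Geometries from B3LYP-D3(BJ)/def2-SVP; on them electronic energies in the gas phase, barriers from the separated molecules. The barrier of this step: 19.6 kcal/mol at B3LYP/def2-SVP; 5.4 kcal/mol at B3LYP-D3(BJ)/def2-SVP; the move, -14.2 kcal/mol. The median move among 148 steps of its class computed alike is -12.4 kcal/mol; between -14.7 kcal/mol and -9.6 kcal/mol fall eight of ten moves: this step lies inside that span. The barrier at B3LYP-D3(BJ)/def2-SVP of a next step computed alike is estimated by its barrier at B3LYP/def2-SVP with the class's median added, give or take 2.8 kcal/mol: for eight of ten or more of the counted steps the allowance was enough. With nothing added this step's barriers at B3LYP/def2-SVP and at B3LYP-D3(BJ)/def2-SVP lie 14.2 kcal/mol apart; the sum with the median, 7.2 kcal/mol, is 1.8 kcal/mol off, within the allowance. This step is one of the 148 steps counted.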